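`C/[C:8](C1OCCO1)=[S+:5]\[O-:3].C[CH:7]=[CH2:9]`

Start with the ring: five atoms, C8, S5, O3, C7 and C9, and the bonds to watch lie inside it. The step as drawn: `C/[C:8](C1OCCO1)=[S+:5]\[O-:3].C[CH:7]=[CH2:9]>>C[C@@:8]1(C2OCCO2)[S:5][O:3][C@@H:7](C)[CH2:9]1`. As drawn, from left to right, this step is a 1,3-dipolar cycloaddition of a sulfine (a thiocarbonyl oxide) to an alkene.

On the left, `C/[C:8](C1OCCO1)=[S+:5]\[O-:3]` has C8 double-bonded to S5. S5 carries the formal plus charge and O3 the formal minus charge, and the three atoms run as a chain: C8, S5, O3. C8 also holds a methyl group and a ring of three carbons and two oxygens, drawn alike on both sides of the arrow. The partner `C[CH:7]=[CH2:9]` has its double bond between C7, which bears a methyl group, and C9, a methylene end.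

Two bonds form, C8-C9 and O3-C7. Each end of the chain is tied to one alkene carbon, so a ring closes. In the product `C[C@@:8]1(C2OCCO2)[S:5][O:3][C@@H:7](C)[CH2:9]1`, C8-S5 drops to a single bond, C9-C7 drops to a single bond, and S5 and O3 carry no formal charge. O3 is now bonded to C7, the carbon with the methyl group, and C8 to the methylene carbon C9. C8 and C7 are both drawn as stereocentres there. The transition state on this path is the exo one, with the methyl group on C7 as reference group.

Now the energies. What follows is electronic energy at B3LYP-D3(BJ)/def2-SVP in the gas phase wherever nothing else is named, with each barrier counted from the complex of the two partners. The bond orders are of Wiberg's kind, in the IAO basis.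

Keep an eye on C8-C9 and O3-C7. 1% into the stretch of the path in which the bonds change, the electronic energy at B3LYP-D3(BJ)/def2-SVP in the gas phase stands at 9.0 kcal/mol above the complex of the two partners; C8-C9 is 2.68 Å long (bond order 0.05), O3-C7 is 2.70 Å long (0.05).

Where does the transition state lie? The transition state comes at 43% of the stretch of the path in which the bonds change. Judged by how far the bond changes have come, the transition state is early.

How high is it? The calculation gives a barrier of 18.5 kcal/mol in electronic energy above the complex of the two partners at B3LYP-D3(BJ)/def2-SVP in the gas phase. Beside it goes a barrier of 26.7 kcal/mol in electronic energy above the complex of the two partners at ωB97M-V/def2-TZVP//B3LYP-D3(BJ)/def2-SVP in the gas phase. The path runs in one stage.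

Back to the same two bonds, C8-C9 and O3-C7. 99% into the stretch of the path in which the bonds change, the electronic energy at B3LYP-D3(BJ)/def2-SVP in the gas phase stands at 22.8 kcal/mol below the complex of the two partners; C8-C9 is 1.58 Å long (bond order 0.97), O3-C7 is 1.62 Å long (0.86). At 99% of that stretch the path is not yet at its end: the energy there lies 15.7 kcal/mol above the minimum at the product end of the path. The whole step carries a -38.5 kcal/mol reaction energy in electronic energy between the minima at the two ends of the path at B3LYP-D3(BJ)/def2-SVP in the gas phase. The def2-SVP basis is too small for the bonds of oxidised sulfur. On the same geometries the more reliable ωB97M-V/def2-TZVP gives this step a reaction energy of -33.6 kcal/mol.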